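State which bonds change, in what order, and how high the barrier lies for the step `N[C@@H:8]([CH3:5])[C@@H:2](N)[C:4](=O)O>>N/[CH:8]=[CH:2]/N.O=[C:4](O)[CH3:5]`.

In the reactant `N[C@@H:8]([CH3:5])[C@@H:2](N)[C:4](=O)O`, C2 carries an amino group and the carboxyl carbon C4. Its neighbour C8 carries the other amino group and the methyl carbon C5. The products are `N/[CH:8]=[CH:2]/N` and `[CH3:5][C:4](=O)O`, and each amino group stays on its carbon. C2 gives up C4, C8 gives up C5, and C5 ends up bonded to C4. So C5-C4 forms, C2-C4 and C8-C5 break, and C2-C8 rises to a double bond. At the transition state the reacting atoms C2, C8, C5 and C4 form a ring of four atoms.

The forecaster reasoned that a methyl shift through four centres would be orbitally disfavoured and would have to run with the cleavage of a strong carbon-carbon bond. It expected the amino groups to offer only slight help and the barrier to stand above those of ordinary pericyclic steps. The forecaster reasoned that lengthening C2-C4 would free electron density for C8 to release its methyl group toward C4. It expected C2-C4 to change earlier and C5-C4 to finish later. The forecaster judged that the heavy bond reorganisation would place the transition state late. It expected the whole change to run in one stage.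

Now to the path. Energies are given in electronic energy at B3LYP-D3(BJ)/def2-SVP in the gas phase, unless something else is named, and a barrier is counted from the minimum at the reactant end of the path. Bond orders are Wiberg bond orders in the IAO basis. Watch C5, C8 and C4: at 1% of the stretch of the path in which the bonds change the electronic energy at B3LYP-D3(BJ)/def2-SVP in the gas phase is 35.7 kcal/mol above the minimum at the reactant end of the path, with C5-C4 at 2.43 Å (bond order 0.03), C2-C4 at 1.51 Å (0.94), C8-C5 at 1.90 Å (0.86).

Where does the transition state lie? The transition state lies at 41% of the stretch of the path in which the bonds change. For the position of the saddle point, the blind forecast that the transition state would be late does not hold: the three forming and breaking bonds have made 47% of their change in bond order at the transition state, on average: by that measure (under 40% early, over 60% late) it is central; where it lies on the way, in per cent of the stretch, is another measure.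

How high is that saddle point? The calculation gives a barrier of 80.7 kcal/mol in electronic energy above the minimum at the reactant end of the path at ωB97M-V/def2-TZVP//B3LYP-D3(BJ)/def2-SVP in the gas phase. The path's own profile has a barrier of 78.5 kcal/mol in electronic energy above the minimum at the reactant end of the path at B3LYP-D3(BJ)/def2-SVP in the gas phase. The blind forecast of 78.0 kcal/mol for the barrier in electronic energy above the minimum at the reactant end of the path at B3LYP-D3(BJ)/def2-SVP in the gas phase lies 0.5 kcal/mol under the calculated value and counts as a hit.

Do the bonds change together or one after the other? C8-C5 reaches half of its change at 28% of the stretch of the path in which the bonds change. C5-C4 reaches half of its change at 39% of that stretch. C2-C4 reaches half of its change at 74% of that stretch. Along the path C2-C4 lags behind C8-C5. Turning to the sequence of the carbon-carbon bonds at C4, the blind forecast that C2-C4 would change before C5-C4 along the path does not hold: along the path C5-C4 changes before C2-C4. At the saddle point itself, at the transition state, C5-C4 is further along than C2-C4. C8-C5 is further along than C2-C4 at the transition state. As to the shape of the path, the blind forecast that the path would run in one stage holds: the path has a single stage.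

Now watch C8-C5 and C2-C4: at 49% of the stretch of the path in which the bonds change the electronic energy at B3LYP-D3(BJ)/def2-SVP in the gas phase is 75.1 kcal/mol above the minimum at the reactant end of the path, with C5-C4 at 1.81 Å (bond order 0.73), C2-C4 at 1.59 Å (0.80), C8-C5 at 2.41 Å (0.07). At 49% of that stretch the path is not yet at its end: the energy there lies 59.4 kcal/mol above the minimum at the product end of the path. The step has a 15.7 kcal/mol reaction energy in electronic energy between the minima at the two ends of the path at B3LYP-D3(BJ)/def2-SVP in the gas phase.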